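In `CC[C:5](C)=[N+:4]=[N-:3].CC[C:8]#[CH:9]>>CC[C@@:5]1(C)[N:4]=[N:3][C:8](CC)=[CH:9]1`, which bonds have to be made and broken among C5, N4, N3, C8 and C9?

As drawn, from left to right, this step is a 1,3-dipolar cycloaddition of a diazo compound to an alkyne.

Two bonds form. C5-C9 is a new bond, and it joins the carbon end of the diazo compound to the terminal carbon of the alkyne. N3-C8 is the other new bond, and it joins the nitrogen end of the diazo compound to the internal carbon of the alkyne. No bond breaks as drawn, and two bonds change their drawn order. C5-N4 drops to a single bond from a double bond. C9-C8 is a triple bond in the alkyne and a double bond in the product.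

In the diazo compound `CC[C:5](C)=[N+:4]=[N-:3]`, an unbranched chain of three atoms runs from C5 through N4 to N3, with a double bond at each link. N4 carries a formal positive charge and N3 a formal negative charge. C5 bears a methyl group and an ethyl group and has no hydrogen, while N3 bears no substituent. In the alkyne `[CH:9]#[C:8]CC`, C8 bears an ethyl group and C9 bears one hydrogen. As drawn, the carbon with two alkyl groups bonds to the carbon with the hydrogen, and the bare nitrogen end bonds to the carbon with the ethyl group.

The product `CC[C:8]1=[CH:9][C@@:5](C)(CC)[N:4]=[N:3]1` has a new five-membered ring of C5, N4, N3, C8 and C9, and its formal charges are gone. C5 now has four single bonds, to the methyl group, the ethyl group, N4 and C9, and it is drawn with one defined configuration. N3 now bears C8, and C8 and C9 form the ring's carbon-carbon double bond.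

B3LYP-D3(BJ)/def2-SVP for energies, geometries and harmonic frequencies alike, ideal gases at 298.15 K and 1 atm each; in this class two molecules meet at the saddle point, and barriers count from the separated molecules.

Added here are the changes in zero-point energy and thermal enthalpy and the entropy term, which is minus the temperature times the change in entropy.

8.9 kcal/mol in electronic energy, 22.4 kcal/mol in free energy: a correction of +13.5 kcal/mol.

Two molecules become one unit at the saddle point, so free motion turns into vibration: the entropy term alone comes to +13.2 kcal/mol.

227 reactions of the class are counted: their median correction is +12.8 kcal/mol, and four of five run from +11.6 kcal/mol to +14.4 kcal/mol; here it lies inside that range.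

Adding 12.8 kcal/mol to the electronic barrier of each of these reactions gave the one in free energy to within 1.6 kcal/mol in at least four cases in five: the margin to keep.

8.9 kcal/mol plus 12.8 kcal/mol makes 21.7 kcal/mol; computed: 22.4 kcal/mol; the gap, 0.7 kcal/mol, lies inside the margin.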